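I start with what is drawn: `CC(C)(C)[N:9]=[N+:1]=[N-:5].C[C:2]([N+](=O)[O-])=[CH2:6]>>CC(C)(C)[N:9]1[N:1]=[N:5][CH2:6][C@@:2]1(C)[N+](=O)[O-]`. The azide is `CC(C)(C)[N:9]=[N+:1]=[N-:5]`, and its substituted nitrogen N9 carries a tert-butyl group. N5 is its terminal nitrogen. The alkene is `[CH2:6]=[C:2](C)[N+](=O)[O-]`. C6 is its methylene end. C2 carries a methyl group and a nitro group. Two bonds form, N9-C2 and N5-C6. That closes a ring of five atoms: N9, N1, N5, C6 and C2.

Now the one change. In the second alkene, `[CH2:6]=[C:2](C)C`, a methyl group replaces the nitro group on C2. So the varied group sits directly on an atom that gains a bond. The azide stays the same.

What would one expect from the structures alone? The forecaster reasoned that the azide would act as a nucleophile through its terminal nitrogen. It reasoned that a nitro group on the alkene would lower the empty orbital and strengthen the interaction with the azide's filled orbital. A methyl group was thought to raise that empty orbital. The forecaster expected the nitro member to have the lower barrier. It also guessed a definite size for the gap.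

Here the level is ωB97M-V/def2-TZVP//B3LYP-D3(BJ)/def2-SVP in the gas phase, energies are told in electronic energy and a barrier is measured from the separated molecules, save where something else is named. The blind forecast that the nitro member would have the lower barrier holds: the barrier in electronic energy above the separated molecules at ωB97M-V/def2-TZVP//B3LYP-D3(BJ)/def2-SVP in the gas phase for the nitro member, 17.7 kcal/mol, is lower than that for the methyl member, 22.4 kcal/mol. I go from methyl to nitro on C2, and the barrier in electronic energy above the separated molecules at ωB97M-V/def2-TZVP//B3LYP-D3(BJ)/def2-SVP in the gas phase of the nitro member lies 4.7 kcal/mol below that of the methyl member. On the width of that gap, the blind forecast of 5.0 kcal/mol for the gap by which the nitro member would lie below the other, both barriers taken in electronic energy above the separated molecules at ωB97M-V/def2-TZVP//B3LYP-D3(BJ)/def2-SVP in the gas phase, came out 0.3 kcal/mol too large, which counts as a hit.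

Now I look at the two transition states. The group sits on C2. I ask about N9-C2 now. N9-C2 at the transition state of the nitro member, 2.19 Å, is shorter than that bond at the transition state of the methyl member, 2.23 Å. The other forming bond stands at the methylene end. That is N5-C6. N5-C6 at the transition state of the methyl member, 2.03 Å, is longer than that bond at the transition state of the nitro member, 1.95 Å. I stay with lengths and look inside each member. N9-C2 at the transition state of the nitro member, 2.19 Å, is longer than N5-C6, 1.95 Å. N9-C2 at the transition state of the methyl member, 2.23 Å, is longer than N5-C6, 2.03 Å.

I commit to those distances and turn to progress. How far has each member come? By bond order is meant the Wiberg bond order in the IAO basis, at B3LYP-D3(BJ)/def2-SVP. The two members are about the same in the mean share of their change in bond order that the two forming bonds have made and the synchronicity, all at the transition state. The transition state is early in both members.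

I note that and go to the end of the step. Where does each member land? The product of the nitro member is `CC(C)(C)N1N=NC[C@@]1(C)[N+](=O)[O-]`, and that of the methyl member is `CC(C)(C)N1N=NCC1(C)C`. The reaction energy in electronic energy between the separate, relaxed molecules of the two sides at ωB97M-V/def2-TZVP//B3LYP-D3(BJ)/def2-SVP in the gas phase for the nitro member, -28.0 kcal/mol, is lower than that for the methyl member, -25.7 kcal/mol.

A second pair of barriers belongs here: the barrier in electronic energy above the separated molecules at B3LYP-D3(BJ)/def2-SVP in the gas phase for the nitro member, 10.4 kcal/mol, is lower than that for the methyl member, 16.1 kcal/mol.

Does the barrier go along with the N5-C6 distance at the transition state?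

In this pair the lower barrier in electronic energy above the separated molecules at ωB97M-V/def2-TZVP//B3LYP-D3(BJ)/def2-SVP in the gas phase goes with the shorter N5-C6 distance at the transition state.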